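Follow the reaction `COC(=O)C[C:8]#[N+:2][S-:5].c1coc([CH:7]=[O:4])n1>>COC(=O)C[C:8]1=[N:2][S:5][C@H:7](c2ncco2)[O:4]1` along its path, and state where the transition state lies and how high the barrier stands.

Two bonds have to be made, C8-O4 and S5-C7, and as drawn none has to be broken. C8-N2 stands triple on the left and double on the right, and O4-C7 drops to a single bond. On the left, C8 is joined through N2 to S5, with a formal positive charge on N2 and a formal negative charge on S5. C8 also carries a methylene group, which links it to the carbonyl carbon of a methyl ester. In the other partner, C7 bears one hydrogen, is double-bonded to O4 and is attached to an oxazole ring at the ring carbon that lies between the ring oxygen and the ring nitrogen. The new bonds join the ends of the chain C8, N2, S5 to the two atoms C7 and O4: C8 goes to O4, and S5 goes to C7. The product therefore holds a five-membered ring of two carbons, one nitrogen, one sulfur and one oxygen, and the formal charges are gone. In that ring, C7 keeps its hydrogen and its oxazole ring, and C8 keeps the side chain with the ester group.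

The step drawn here, read from left to right, is a 1,3-dipolar cycloaddition of a nitrile sulfide to a carbonyl group. The path runs in one stage.

For the energies that enter now, here the level is B3LYP-D3(BJ)/def2-SVP in the gas phase, energies are told in electronic energy and a barrier is measured from the complex of the two partners, save where something else is named. Bond orders are Wiberg bond orders in the IAO basis.

The atoms to watch along the path are C8 and O4 on one side and S5 and C7 on the other. 3% into the stretch of the path in which the bonds change, the electronic energy at B3LYP-D3(BJ)/def2-SVP in the gas phase stands at 3.7 kcal/mol above the complex of the two partners; C8-O4 is 2.53 Å long (bond order 0.03), S5-C7 is 2.91 Å long (0.10).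

Where does the transition state lie? The transition state lies at 45% of the stretch of the path in which the bonds change.

How far have the forming bonds come at that place? At the transition state the two forming bonds stand, on average, at 34% of their change in bond order; under 40% counts as early and over 60% as late, so it is early; the per cent of the stretch measures something else, the place on the way.

How high is the barrier? The calculation gives a 10.6 kcal/mol barrier at B3LYP-D3(BJ)/def2-SVP in the gas phase, in electronic energy, above the complex of the two partners. Beside it stands an 11.0 kcal/mol barrier at ωB97M-V/def2-TZVP//B3LYP-D3(BJ)/def2-SVP in the gas phase, in electronic energy, above the complex of the two partners.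

The same atom pairs, C8 with O4 and S5 with C7, come up again. 97% into the stretch of the path in which the bonds change, the electronic energy at B3LYP-D3(BJ)/def2-SVP in the gas phase stands at 14.8 kcal/mol below the complex of the two partners; C8-O4 is 1.39 Å long (bond order 0.98), S5-C7 is 2.07 Å long (0.82).

The path goes on beyond the point at 97% of that stretch: the energy there is still 4.8 kcal/mol above the minimum at the product end of the path. The step as a whole has a -19.6 kcal/mol reaction energy at B3LYP-D3(BJ)/def2-SVP in the gas phase, in electronic energy, between the minima at the two ends of the path. B3LYP-D3(BJ)/def2-SVP puts this step's reaction energy too high: on the same geometries ωB97M-V/def2-TZVP gives -30.9 kcal/mol.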